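On seeing the structures, the forecaster pictured a four-centre fragmentation in which the acid group would leave as formic acid. Here is what the drawing itself says. The reactant `C[C:8]1([C:7](=O)O)C[CH:6]1N` is a three-membered ring. C8 carries the methyl group and the carboxyl carbon C7. C6 carries the amino group and H6. The labelled reaction is `C[C:8]1([C:7](=O)O)C[CH:6]1N>>C[C:8]1=[C:6](N)C1.O=[CH:7]O`. C6-H6 breaks, C7-H6 forms, C8-C7 breaks, and C8-C6 rises to a double bond inside the ring. The reacting atoms C6, H6, C7 and C8 make a ring of four atoms.

Now the reasoning toward the barrier. The forecaster reasoned that a hydrogen moving through a four-membered arrangement would be poorly bound to both partners on the way. It reasoned that overlap along the changing bonds would be poor. The forecaster thought the case would be worse than usual because the new double bond has to sit in a three-membered ring, and it expected the step to cost energy overall. In the forecaster's view the amino group and the methyl group would help the developing double bond somewhat, but it thought that neither could make up for the rest. The expected result was a very costly climb.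

On the look of the saddle point, the forecaster reasoned that a step costing that much energy should have a transition state resembling the products. It expected H6 to sit somewhat closer to C7 than to C6, with both distances stretched beyond a normal bond to hydrogen.

Next, geometry from the calculation. For reference, the calculation gives C6-H6 at 1.10 Å at the reactant end of the path and C8-C7 at 1.49 Å. The saddle point shows C7-H6 at 1.23 Å and C6-H6 at 1.92 Å and C8-C7 at 1.57 Å at the transition state. The finished bond in formic acid has C7-H6 at 1.11 Å at the product end of the path.

A note on definitions for what comes next: the bond orders are of Wiberg's kind, in the IAO basis and the charges are IAO charges, at B3LYP-D3(BJ)/def2-SVP. The calculation gives a C7-H6 bond order of 0.70 at the transition state, a C6-H6 bond order of 0.12 and a C8-C7 bond order of 0.83. In terms of progress, C6-H6 has made 87% of its change in bond order, and C7-H6 has made 79% of its change in bond order. For the carbon-carbon bond to the carboxyl group, C8-C7 has made 16% of its change in bond order. As for the sequence, along the path C6-H6 and C7-H6 change together, and along the path C8-C7 lags behind C7-H6. The path runs in one stage. The calculation also gives a synchronicity of 0.63 at the transition state.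

The charges are worth keeping for later. H6 carries a charge of 0.12 e on H6 at the reactant end of the path and then a charge of -0.03 e on H6 at the transition state. On the carbon it leaves, the calculation gives a charge of -0.01 e on C6 at the reactant end of the path and a charge of 0.23 e on C6 at the transition state. On the carbon that receives it, the calculation gives a charge of 0.52 e on C7 at the reactant end of the path and a charge of 0.37 e on C7 at the transition state.

Now the energies, with the convention stated once: barriers are counted from the minimum at the reactant end of the path; unless something else is named they are given in electronic energy, in the gas phase, at ωB97M-V/def2-TZVP//B3LYP-D3(BJ)/def2-SVP. According to the calculation, the same saddle point gives a barrier in electronic energy above the minimum at the reactant end of the path in the gas phase of 90.4 kcal/mol at B3LYP-D3(BJ)/def2-SVP, 93.2 kcal/mol at M06-2X/def2-TZVP and 91.8 kcal/mol at ωB97M-V/def2-TZVP. For the whole step the calculation gives a reaction energy of 47.5 kcal/mol in electronic energy between the minima at the two ends of the path at ωB97M-V/def2-TZVP//B3LYP-D3(BJ)/def2-SVP in the gas phase.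

Verdicts, item by item. On the position of the saddle point: the blind forecast that the transition state would be late holds: this is a late transition state. On the new bond to hydrogen: the blind forecast of 1.40 Å for C7-H6 at the transition state came out 0.17 Å too long. On the old bond to hydrogen: the forecast of 1.45 Å for C6-H6 came out 0.47 Å too short. On the barrier: the blind forecast of 76.0 kcal/mol for the barrier in electronic energy above the minimum at the reactant end of the path at ωB97M-V/def2-TZVP//B3LYP-D3(BJ)/def2-SVP in the gas phase came out 15.8 kcal/mol too low.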